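Two bonds have to be made in `C[N:1]=[N+:8]=[N-:2].Fc1cc(F)cc(C[C:5]#[CH:6])c1>>C[n:1]1[n:8][n:2][c:5](Cc2cc(F)cc(F)c2)[cH:6]1`: N1-C6 and N2-C5. No bond is drawn as breaking. The step drawn here, read from left to right, is a 1,3-dipolar cycloaddition of an azide to an alkyne.

In the azide, `C[N:1]=[N+:8]=[N-:2]`, the chain of three nitrogen atoms runs N1, N8, N2. N1 carries the methyl group, N8 stands in the middle with the formal positive charge, and N2 is the terminal atom with the formal negative charge. In the alkyne, `[CH:6]#[C:5]Cc1cc(F)cc(F)c1`, the triple bond joins C5 and C6. C5 carries the methylene group that links it to a benzene ring, which bears its two fluorine atoms at the meta positions relative to that methylene group, and C6 carries the terminal hydrogen.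

The new bond N1-C6 links the nitrogen with the methyl group to the carbon with the hydrogen. The new bond N2-C5 links the terminal nitrogen to the carbon with the methylene group. The product, `C[n:1]1[cH:6][c:5](Cc2cc(F)cc(F)c2)[n:2][n:8]1`, holds a five-membered ring in the sequence N1, N8, N2, C5, C6. N1-N8, N8-N2 and C6-C5 stand in that ring as ring bonds. N1 and C5 are both neighbours of C6 there, so the methyl group and the methylene group stand on either side of the carbon that bears the hydrogen.

The structures alone leave open where the transition state lies and how high the barrier stands. For the energies along the path, the level is B3LYP-D3(BJ)/def2-SVP in the gas phase, the energies are given in electronic energy and a barrier is counted from the complex of the two partners, unless something else is named. Bond orders enter as well, and the bond orders are of Wiberg's kind, in the IAO basis. The path has a single stage.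

The atoms to look at on the way are N1 and C6, and N2 and C5, the pairs that the new bonds join. 26% into the stretch of the path in which the bonds change, the electronic energy at B3LYP-D3(BJ)/def2-SVP in the gas phase stands at 21.0 kcal/mol above the complex of the two partners; N1-C6 is 2.22 Å long (bond order 0.24), N2-C5 is 2.25 Å long (0.24).

Where does the transition state lie? The transition state comes at 30% of the stretch of the path in which the bonds change.

How far have the two forming bonds come at that saddle point? The two forming bonds have made 22% of their change in bond order at the transition state, on average: by that measure (under 40% early, over 60% late) it is early; where it lies on the way, in per cent of the stretch, is another measure.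

How high is the barrier? The calculation gives a barrier that comes to 21.2 kcal/mol in electronic energy above the complex of the two partners at B3LYP-D3(BJ)/def2-SVP in the gas phase, and beside it stands a barrier that comes to 25.2 kcal/mol in electronic energy above the complex of the two partners at ωB97M-V/def2-TZVP//B3LYP-D3(BJ)/def2-SVP in the gas phase.

On the product side of the barrier, how long are N1-C6 and N2-C5, and what bond orders do they carry? 99% into the stretch of the path in which the bonds change, the electronic energy at B3LYP-D3(BJ)/def2-SVP in the gas phase stands at 56.1 kcal/mol below the complex of the two partners; N1-C6 is 1.45 Å long (bond order 1.19), N2-C5 is 1.40 Å long (1.27). The point at 99% of that stretch is not the path's end: its energy stands 13.3 kcal/mol above the minimum at the product end of the path. The path carries a reaction energy of -69.4 kcal/mol in electronic energy between the minima at the two ends of the path at B3LYP-D3(BJ)/def2-SVP in the gas phase.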